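The reactant `O=[C:5]1[CH2:6][C:8](=O)[O:1]N1` is a five-membered ring. Going round it, one meets the carbonyl carbon C8, the ring oxygen O1, a nitrogen that carries a hydrogen, the second carbonyl carbon C5, and the methylene carbon C6, which closes the ring back to C8. Each of C8 and C5 bears an oxygen outside the ring. O1 therefore stands between an acyl carbon and the nitrogen, and C6 stands between the two carbonyl carbons. With labels the step is `O=[C:8]1[O:1]N[C:5](=O)[CH2:6]1>>O=[C:8]=[CH2:6].O=[C:5]1N[O:1]1`. The products are `[CH2:6]=[C:8]=O`, made up of C6, C8 and the oxygen that C8 already carried, and `O=[C:5]1N[O:1]1`, a three-membered ring of C5, the nitrogen and O1 with the carbonyl oxygen still on C5. To get there, C8-O1 breaks, C6-C5 breaks, and C5-O1 forms, while C6-C8 rises to a double bond. The reacting atoms O1, C8, C6 and C5 form a ring of four atoms at the transition state.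

From the structures alone, the forecaster reasoned that C8-O1 should be the bond most ready to give way, since its oxygen also sits on nitrogen with lone pairs next door. It expected C6 to push electron density toward C8 as that bond stretched. The forecaster thought that O1 would swing onto C5 only once it had come free of C8, and that the new bond there would expel the other fragment by cutting C6-C5. The forecaster pictured a path over one transition state that would nonetheless run in two stages. The forecaster judged both products to be costly species, so the transition state should lie toward the product side. The barrier was expected to carry the cost of the products and, on top, the cost of forcing O1 onto C5 in a tight ring.

Two conventions come before the path is followed. For the energies, unless something else is named, an energy here is an electronic energy at B3LYP-D3(BJ)/def2-SVP in the gas phase, and a barrier is counted from the minimum at the reactant end of the path. For the bonds, by bond order is meant the Wiberg bond order in the IAO basis, by charge the IAO charge.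

The place to look near the reactant end is the acyl-oxygen bond, set against the two other contacts of the four-atom ring: at 26% of the stretch of the path in which the bonds change the electronic energy at B3LYP-D3(BJ)/def2-SVP in the gas phase is 62.4 kcal/mol above the minimum at the reactant end of the path, with C5-O1 at 1.99 Å (bond order 0.12), C6-C5 at 1.64 Å (0.83), C8-O1 at 1.89 Å (0.56). A marker for this bond is that C8-O1 is half changed at 31% of the stretch of the path in which the bonds change. On the sequence, the blind forecast that C8-O1 would change before C6-C5 along the path holds: along the path C8-O1 changes before C6-C5. The same question can be put for the new bond to O1, and there along the path C8-O1 changes before C5-O1.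

What to look at next is the top of the profile. In the calculation, the transition state comes at 66% of the stretch of the path in which the bonds change. The blind forecast that the transition state would be late holds: judged by how far the bond changes have come, the transition state is late. At that geometry, at the transition state, C8-O1 is further along than C6-C5. The climb to this point comes out as a barrier of 93.7 kcal/mol in electronic energy above the minimum at the reactant end of the path at B3LYP-D3(BJ)/def2-SVP in the gas phase. A single-point energy on the same geometry gives a barrier of 92.7 kcal/mol in electronic energy above the minimum at the reactant end of the path at ωB97M-V/def2-TZVP//B3LYP-D3(BJ)/def2-SVP in the gas phase. As for the height, the blind forecast of 55.0 kcal/mol for the barrier in electronic energy above the minimum at the reactant end of the path at B3LYP-D3(BJ)/def2-SVP in the gas phase came out 38.7 kcal/mol too low.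

There remains the question of how the profile is divided. The blind forecast that the path would run in two stages does not hold: the path has a single stage.

Beyond the top, the thing to inspect is how the two fragments stand to each other and how the three-membered ring is bonded: at 97% of the stretch of the path in which the bonds change the electronic energy at B3LYP-D3(BJ)/def2-SVP in the gas phase is 76.4 kcal/mol above the minimum at the reactant end of the path, with C5-O1 at 1.36 Å (bond order 0.96), C6-C5 at 2.41 Å (0.08), C8-O1 at 2.48 Å (0.02).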